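The ring in which the bonds change holds five atoms at the saddle point, and you can read them off the step itself: `C/[N+:9]([O-:7])=[CH:8]/c1cccs1.C[C:2]#[C:3]C>>C[N:9]1[O:7][C:3](C)=[C:2](C)[C@H:8]1c1cccs1`. Which atoms are they? O7, N9, C8, C2 and C3. The step drawn here, read from left to right, is a 1,3-dipolar cycloaddition of a nitrone to an alkyne.

Now walk round those atoms in the reactants. O7 is bonded to N9, N9 to C8, and C2 to C3, and the two gaps lie between C8 and C2 and between O7 and C3. N9 carries a methyl group and the positive charge, O7 carries the negative charge, and C8 carries the thiophene ring. C2 and C3 each carry a methyl group. Two bonds form, C8-C2 and O7-C3. C8-N9 drops to a single bond, and the triple bond C2-C3 is drawn as a double bond in the product.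

The saddle point and the minima on both sides were optimised at B3LYP-D3(BJ)/def2-SVP, and every other level you will meet here is a single point on those geometries. So what do you want to ask? What does each other level do to the barrier, how high is that barrier at each level, and what energy separates the two ends of the path? The setting, unless another is named: electronic energy, B3LYP-D3(BJ)/def2-SVP, the gas phase, with a barrier measured from the complex of the two partners.

What happens when the name of the level loses its dispersion term and keeps its basis set? With B3LYP-D3(BJ)/def2-SVP as the reference, B3LYP/def2-SVP//B3LYP-D3(BJ)/def2-SVP gives a barrier, counted from the complex of the two partners, that is 2.5 kcal/mol higher, in electronic energy in the gas phase. And when the dispersion term stays and the basis set changes? With B3LYP-D3(BJ)/def2-SVP as the reference, B3LYP-D3(BJ)/6-31G(d)//B3LYP-D3(BJ)/def2-SVP gives a barrier, counted from the complex of the two partners, that is 1.1 kcal/mol lower, in electronic energy in the gas phase. Now take another functional and another basis set at once. With B3LYP-D3(BJ)/def2-SVP as the reference, PBE0-D3(BJ)/def2-TZVP//B3LYP-D3(BJ)/def2-SVP moves the barrier, counted from the complex of the two partners, by no more than 0.5 kcal/mol, in electronic energy in the gas phase: the two values count as about the same. That basis set stays for the next level, with a different functional. With B3LYP-D3(BJ)/def2-SVP as the reference, ωB97M-V/def2-TZVP//B3LYP-D3(BJ)/def2-SVP gives a barrier, counted from the complex of the two partners, that is 1.8 kcal/mol higher, in electronic energy in the gas phase. The last level returns to the basis set of the geometry's own level. With B3LYP-D3(BJ)/def2-SVP as the reference, ωB97X-D/def2-SVP//B3LYP-D3(BJ)/def2-SVP gives a barrier, counted from the complex of the two partners, that is 1.5 kcal/mol higher, in electronic energy in the gas phase.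

So where do the barriers themselves stand? Taking the levels in the same order, with the reference at the head, the barrier in electronic energy above the complex of the two partners in the gas phase, always with the saddle point and the minima on both sides as optimised at B3LYP-D3(BJ)/def2-SVP, comes to 22.2 kcal/mol at B3LYP-D3(BJ)/def2-SVP, 24.7 kcal/mol at B3LYP/def2-SVP, 21.1 kcal/mol at B3LYP-D3(BJ)/6-31G(d), 22.7 kcal/mol at PBE0-D3(BJ)/def2-TZVP, 24.0 kcal/mol at ωB97M-V/def2-TZVP and 23.7 kcal/mol at ωB97X-D/def2-SVP.

What about the two ends of the path? The reference level gives a -32.5 kcal/mol reaction energy in electronic energy between the minima at the two ends of the path at B3LYP-D3(BJ)/def2-SVP in the gas phase. Next in the order stands a -31.5 kcal/mol reaction energy in electronic energy between the minima at the two ends of the path at B3LYP/def2-SVP//B3LYP-D3(BJ)/def2-SVP in the gas phase. The changed basis set brings a -34.1 kcal/mol reaction energy in electronic energy between the minima at the two ends of the path at B3LYP-D3(BJ)/6-31G(d)//B3LYP-D3(BJ)/def2-SVP in the gas phase. Then comes a -37.1 kcal/mol reaction energy in electronic energy between the minima at the two ends of the path at PBE0-D3(BJ)/def2-TZVP//B3LYP-D3(BJ)/def2-SVP in the gas phase. The level after it carries a -38.1 kcal/mol reaction energy in electronic energy between the minima at the two ends of the path at ωB97M-V/def2-TZVP//B3LYP-D3(BJ)/def2-SVP in the gas phase. And the calculation closes the series with a -40.6 kcal/mol reaction energy in electronic energy between the minima at the two ends of the path at ωB97X-D/def2-SVP//B3LYP-D3(BJ)/def2-SVP in the gas phase.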